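What is the barrier of the step below, and how does its value depend on the starting point of the count and on the level? The step as drawn is `[CH:7]#[N+:6][CH2-:3].CN(C)C(=O)[C:4]1=[CH:5]CCC1>>CN(C)C(=O)[C@@:4]12CCC[C@@H:5]1[CH:7]=[N:6][CH2:3]2`. C4 carries the dimethylamide group and C5, its neighbour across the double bond, carries one hydrogen. The alkene is a cyclopentene. In the dipole, N6 stands between the methine C7 and the methylene C3. Two bonds form, C3-C4 and C7-C5, while C5-C4 drops to a single bond and N6-C7 drops from a triple to a double bond. The product has two fused five-membered rings.

As drawn, from left to right, this step is a 1,3-dipolar cycloaddition of a nitrile ylide to an alkene.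

The forecaster expected a low intrinsic barrier from the pairing of the filled orbital of the dipole with an alkene made somewhat electron-poor by the amide carbonyl. The forecaster argued that the trisubstituted alkene would raise that barrier, and that the attack of C3 on the carbonyl-bearing C4 would raise it further. It expected a barrier above that of a simple terminal alkene. The forecaster reasoned that trading two pi bonds of a high-energy dipole and an alkene for two new sigma bonds should release a great deal of energy. It thought that lost amide conjugation, the new quaternary centre and the fused rings would take some of that back.

Here the level is ωB97M-V/def2-TZVP//B3LYP-D3(BJ)/def2-SVP in the gas phase, energies are told in electronic energy and a barrier is measured from the separated molecules, save where something else is named. The calculation arrives at a 5.0 kcal/mol barrier in electronic energy above the separated molecules at ωB97M-V/def2-TZVP//B3LYP-D3(BJ)/def2-SVP in the gas phase. The blind forecast of 11.0 kcal/mol for the barrier in electronic energy above the separated molecules at ωB97M-V/def2-TZVP//B3LYP-D3(BJ)/def2-SVP in the gas phase proved 6.0 kcal/mol too high.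

The second starting point is the complex of the two partners, which yields a 12.1 kcal/mol barrier in electronic energy above the complex of the two partners at ωB97M-V/def2-TZVP//B3LYP-D3(BJ)/def2-SVP in the gas phase. The distance between these two zeros can also be read at the level of the geometries. Counted from the complex of the two partners the barrier in electronic energy at B3LYP-D3(BJ)/def2-SVP in the gas phase is 8.6 kcal/mol higher than counted from the separated molecules. Keep basis-set superposition in mind: with a double-zeta basis, partners that sit close use each other's basis functions, so the complex and the saddle point both come out a few kcal/mol too low relative to the separated molecules.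

The third question concerns what other levels make of the same structures. With the saddle point and the minima on both sides kept as optimised at B3LYP-D3(BJ)/def2-SVP, the barrier in electronic energy above the separated molecules in the gas phase comes to 2.2 kcal/mol at B3LYP-D3(BJ)/def2-SVP, 5.0 kcal/mol at M06-2X/def2-TZVP, 3.3 kcal/mol at PBE0-D3(BJ)/def2-TZVP and 5.0 kcal/mol at ωB97M-V/def2-TZVP. With B3LYP-D3(BJ)/def2-SVP as the reference, M06-2X/def2-TZVP//B3LYP-D3(BJ)/def2-SVP gives a barrier, counted from the separated molecules, that is 2.8 kcal/mol higher, in electronic energy in the gas phase.

The last question is where the step leads. The two sides differ by a -76.5 kcal/mol reaction energy in electronic energy between the separate, relaxed molecules of the two sides at ωB97M-V/def2-TZVP//B3LYP-D3(BJ)/def2-SVP in the gas phase. The blind forecast of -52.0 kcal/mol for the reaction energy in electronic energy between the separate, relaxed molecules of the two sides at ωB97M-V/def2-TZVP//B3LYP-D3(BJ)/def2-SVP in the gas phase proved 24.5 kcal/mol too high. The path itself has a -68.3 kcal/mol reaction energy in electronic energy between the minima at the two ends of the path at ωB97M-V/def2-TZVP//B3LYP-D3(BJ)/def2-SVP in the gas phase. The same path shows a -60.1 kcal/mol reaction energy in electronic energy between the minima at the two ends of the path at B3LYP-D3(BJ)/def2-SVP in the gas phase.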